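The forecaster in this case had the structures, the bonds that change, the level of theory and the medium, and it saw no number of the calculation. Every energy, length and bond order of the saddle point lay outside its view. Partner A is `C[N:9]=[O:6]`, which bears O6 and N9, and partner B is `[H]/[N:5]=[C:1](/C)[O:2]C`, which bears C1, O2, N5 and H5.

The drawing settles a good deal. In partner B, C1 carries a methyl group, the methoxy oxygen O2 and a double bond to N5, and N5 bears H5. In partner A, N9 carries a methyl group and a double bond to O6. Two bonds form, N9-O2 and O6-H5, and two break, H5-N5 and O2-C1. Meanwhile N9-O6 drops to a single bond and C1-N5 rises to a triple bond. The reacting atoms N5, H5, O6, N9, O2 and C1 form a ring of six atoms at the transition state. What the drawing leaves open is the height of the barrier and the shape of the saddle point.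

The forecaster pictured one cyclic transfer in a single pass. It reasoned that H5 would pass from N5 to O6 while O2 would leave C1 for N9. The forecaster judged O2-C1 to be the difficult bond because an alkoxy group should leave a carbon of this kind poorly. It reasoned that the lone pair on N5 would be the only help. The forecaster thought the oxygen O6 basic and the nitrogen N9 electrophilic, and it expected the transfer of H5 to O6 to be comparatively easy. The forecaster expected H5 to stand roughly midway at the transition state, slightly advanced toward O6. The forecaster reasoned that four bonds changing at once would cost more than a simple proton transfer. It thought that the cyclic arrangement and the stable nitrile would keep the barrier below that of a stepwise heterolysis. The forecaster concluded that a partly broken carbon-oxygen bond, a partly formed nitrogen-oxygen bond and a hydrogen in transit would make a central transition state.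

In the calculation the path has a single stage, and the saddle point carries a single imaginary frequency of 1107i cm-1. What follows is electronic energy at B3LYP-D3(BJ)/def2-SVP in the gas phase wherever nothing else is named, with each barrier counted from the complex of the two partners. For this step the calculation gives a barrier in electronic energy above the complex of the two partners at B3LYP-D3(BJ)/def2-SVP in the gas phase that comes to 46.9 kcal/mol. The blind forecast of 37.0 kcal/mol for the barrier in electronic energy above the complex of the two partners at B3LYP-D3(BJ)/def2-SVP in the gas phase was 9.9 kcal/mol too low. The step also carries a reaction energy of 10.1 kcal/mol in electronic energy between the minima at the two ends of the path at B3LYP-D3(BJ)/def2-SVP in the gas phase. Turning to the frontier orbitals of the partners, the gap from the HOMO of partner A to the LUMO of partner B, 7.0 eV, is larger than the gap from the HOMO of partner B to the LUMO of partner A, 4.7 eV.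

The hydrogen in transit is the next question. The optimised structures have H5-N5 measuring 1.03 Å at the reactant end of the path and H5-N5 measuring 1.24 Å at the transition state. The forecast of 1.22 Å for H5-N5 was 0.02 Å too short, which counts as a hit. On the receiving side the path ends with O6-H5 measuring 0.97 Å at the product end of the path, against O6-H5 measuring 1.24 Å at the transition state. The forecast of 1.30 Å for O6-H5 was 0.06 Å too long, which counts as a hit.

The two heavy-atom bonds come next. The carbon-oxygen bond that breaks has O2-C1 measuring 1.37 Å at the reactant end of the path and O2-C1 measuring 2.00 Å at the transition state. The new bond at N9 shows N9-O2 measuring 1.98 Å, and the path ends with N9-O2 measuring 1.43 Å at the product end of the path.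

Lengths aside, by bond order is meant the Wiberg bond order in the IAO basis, by charge the IAO charge. The bond order of H5-N5 at the transition state, 0.49, is larger than that of O2-C1, 0.32, and the bond order of N9-O2 at the transition state, 0.42, and that of O6-H5, 0.39, are about the same. The two remaining bonds appear with a bond order of 1.47 for N9-O6 at the transition state and a bond order of 2.48 for C1-N5.

Charge can be followed on the atoms around the moving hydrogen. At the atom it leaves, the calculation sets a charge of -0.49 e on N5 at the reactant end of the path beside a charge of -0.32 e on N5 at the transition state. The hydrogen itself has a charge of 0.24 e on H5 at the reactant end of the path and a charge of 0.31 e on H5 at the transition state. The atom that receives it has a charge of -0.23 e on O6 at the reactant end of the path and a charge of -0.33 e on O6 at the transition state.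

The motion across the saddle point can be split by bond. Along the path H5-N5 and O6-H5 change together. O6-H5 makes up 52% of the stretching of the four forming and breaking bonds in the imaginary mode, and H5-N5 makes up 45% of the stretching of the four forming and breaking bonds in the imaginary mode. O2-C1 makes up 2% of the stretching of the four forming and breaking bonds in the imaginary mode, and N9-O2 makes up 1% of the stretching of the four forming and breaking bonds in the imaginary mode.

The remaining question is how far each bond has come. O2-C1 has covered 69% of the way to its product bond order at the transition state, and N9-O2 has covered 44% of the way to its product bond order. O6-H5 has covered 45% of the way to its product bond order, and H5-N5 has covered 45% of the way to its product bond order. On average the four forming and breaking bonds stand at 51% of their change in bond order. The blind forecast that the transition state would be central holds: the saddle point is central. B3LYP-D3(BJ)/def2-SVP puts this step's barrier too low: on the same geometries ωB97M-V/def2-TZVP gives 54.8 kcal/mol.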